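The forecaster thought of a four-centre fragmentation on seeing the structures. The reactant `[H]/N=[CH:6]/[C:3](=C)[C@H:9](C)[CH:4]=O` carries the imine carbon C6 on C3, and the formyl carbon C4 on C9. The products are `C=[C:3]=[CH:9]C` and `[H]/N=[CH:6]/[CH:4]=O`. Between the two sides, C4-C6 forms, C9-C4 breaks and C3-C6 breaks. The four atoms C6, C3, C9 and C4 make up a ring of four atoms at the transition state.

The forecaster reasoned that such a small ring would give the orbitals of the changing bonds poor overlap. It reasoned that no lone pair of a heteroatom would be placed to relay electrons through the ring. The forecaster judged that the imine nitrogen and the carbonyl oxygen would offer only limited help to C6 and C4. It reasoned that two carbon-carbon single bonds would be traded for one single bond and one cumulated double bond, so that the products should lie above the reactant. The forecaster held that conjugation in the imino aldehyde would win back part of that cost. From these points the forecaster concluded that the barrier would be high and that the transition state would be late. The forecaster expected both breaking bonds to be long at such a saddle point. It reasoned that C3-C6 should be the shorter of the two, since it expected a trigonal carbon to hold that bond. The forecaster thought that C9-C4 would be the longer one, since it expected more allylic character at the tetrahedral carbon left behind.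

The geometry comes next. The calculation places C4-C6 at 1.73 Å and C9-C4 at 1.71 Å and C3-C6 at 2.13 Å at the transition state. For the two breaking bonds, C3-C6 at the transition state, 2.13 Å, is longer than C9-C4, 1.71 Å. The forecast that C3-C6 would be the shorter of the two does not hold. For the forming bond and the bond that C4 gives up, C4-C6 at the transition state, 1.73 Å, and C9-C4, 1.71 Å, are about the same.

How far has each bond changed? Here bond orders are Wiberg bond orders in the IAO basis and charges are IAO charges, at B3LYP-D3(BJ)/def2-SVP on the data set's geometries. The calculation gives a bond order of 0.65 for C4-C6 at the transition state, a bond order of 0.68 for C9-C4 and a bond order of 0.28 for C3-C6. The bond between the two future allene carbons shows a bond order of 1.19 for C9-C3. As shares of the change between reactant and products, C4-C6 has made 64% of its change in bond order, and C9-C4 has made 30% of its change in bond order. For the remaining bond, C3-C6 has made 72% of its change in bond order. Comparing the two breaking bonds, at the transition state, C9-C4 is less advanced than C3-C6. Over the whole ring, on average the three forming and breaking bonds stand at 56% of their change in bond order at the transition state.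

The question of height remains. For the energies, what follows is electronic energy at B3LYP-D3/TZVP in the gas phase wherever nothing else is named, with each barrier counted from the reactant as the data set optimised it on its own. The energies are the RGD1 data set's own, at B3LYP-D3/TZVP; the set assigned the saddle point to this reaction with a trained classifier and reports no path followed from it at a DFT level; bond orders and charges are ours, at B3LYP-D3(BJ)/def2-SVP on the data set's geometries. The calculation gives a barrier of 97.5 kcal/mol in electronic energy at B3LYP-D3/TZVP in the gas phase (above the reactant as the data set optimised it on its own). For the balance of the two sides it gives a reaction energy of 38.5 kcal/mol in electronic energy at B3LYP-D3/TZVP in the gas phase (between the molecules of the two sides, each as the data set optimised it on its own). The back reaction meets a 59.0 kcal/mol reverse barrier in electronic energy at B3LYP-D3/TZVP in the gas phase (above the separate products, each as the data set optimised it on its own).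

The verdicts come guess by guess. On the height: the blind forecast of 70.0 kcal/mol for the barrier in electronic energy at B3LYP-D3/TZVP in the gas phase (above the reactant as the data set optimised it on its own) came out 27.5 kcal/mol too low. On the position of the saddle point: the blind forecast that the transition state would be late does not hold: the saddle point is central. On the bond at the tetrahedral carbon: the blind forecast of 2.20 Å for C9-C4 at the transition state came out 0.49 Å too long. On the bond at the trigonal carbon: the forecast of 2.10 Å for C3-C6 came out 0.03 Å too short, which counts as a hit.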